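A forecaster who works blind has the drawn structures, the bonds that change, the level and the medium, and it has no number from the calculation. The step in question is `COC(=O)[C:3](C)=[N+:5]=[N-:4].CC(C)[C:8]#[C:1]C>>COC(=O)[C@@:3]1(C)[N:5]=[N:4][C:1](C)=[C:8]1C(C)C`. The step drawn here, read from left to right, is a 1,3-dipolar cycloaddition of a diazo compound to an alkyne. Partner A is `COC(=O)[C:3](C)=[N+:5]=[N-:4]`, which bears C3, N4 and N5, and partner B is `C[C:1]#[C:8]C(C)C`, which bears C1 and C8.

The drawing fixes the atoms that matter. C3 carries the ester group and a methyl group and is joined to N5, and N5 is joined to the terminal nitrogen N4. C8 carries an isopropyl group, C1 carries a methyl group, and a triple bond joins these two carbons. The bonds C3-C8 and N4-C1 form. C3-N5 drops to a single bond. The product is a five-membered ring of C3, C8, C1, N4 and N5, drawn with double bonds at N5-N4 and C8-C1.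

The forecaster reasoned that the ester group on C3 would withdraw electron density and make the diazo carbon a weaker nucleophile. It reasoned that the methyl and isopropyl groups of the alkyne would be weak donors. The orbitals of the two partners should match only in part. The isopropyl group on C8 should stand right where C3 must approach. Bending both alkyne substituents out of line should push the barrier up as well. The forecaster judged that counting from the weakly bound complex would add to the barrier further. For the two new bonds, C3-C8 was expected to be the shorter at the transition state. The forecaster reasoned that the softer diazo carbon would bond more readily, and that the terminal nitrogen would trail as the less polarizable end. Both new bonds were expected to stay far longer than in the product. The forecaster assumed that the product would lie well below the reactants. It inferred that the transition state would come early on the path, with small bond orders and an alkyne only partly bent.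

The calculation locates a saddle point with a single imaginary frequency of 442i cm-1, and the path has a single stage. The new carbon-carbon bond stands in the optimised structure with C3-C8 at 2.30 Å at the transition state; the forecast of 2.25 Å for C3-C8 was 0.05 Å too short, which counts as a hit. The new nitrogen-carbon bond comes to N4-C1 at 2.20 Å. The forecast of 2.50 Å for N4-C1 was 0.30 Å too long. The forecast that C3-C8 would be the shorter new bond at the transition state does not hold. The finished ring has C3-C8 at 1.51 Å at the product end of the path and N4-C1 at 1.43 Å.

How far have the bonds come at this point? For the answer, by bond order is meant the Wiberg bond order in the IAO basis, by charge the IAO charge, at B3LYP-D3(BJ)/def2-SVP. The bond order of C3-C8 at the transition state, 0.28, and that of N4-C1, 0.30, are about the same. The bonds already present in the two partners stand at a C3-N5 bond order of 1.23 at the transition state, a C8-C1 bond order of 2.45 and an N5-N4 bond order of 2.27. The two forming bonds have made 28% of their change in bond order on average. The blind forecast that the transition state would be early holds: the transition state is early.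

Charge moves between the partners as well: partner A has given up 0.03 e of charge at the transition state, and partner B has taken up 0.03 e of charge at the transition state. The frontier orbitals of the separate molecules give a contrasting view of the two possible pairings, since the gap from the HOMO of partner A to the LUMO of partner B at B3LYP-D3(BJ)/def2-SVP, 7.6 eV, is larger than the gap from the HOMO of partner B to the LUMO of partner A at B3LYP-D3(BJ)/def2-SVP, 5.0 eV.

Energies come next, and unless something else is named, barriers are counted from the complex of the two partners and given in electronic energy, in the gas phase, at M06-2X/def2-TZVP//B3LYP-D3(BJ)/def2-SVP. Reaching the geometry of the saddle point costs each partner energy, and the electronic distortion energy of partner B at B3LYP-D3(BJ)/def2-SVP in the gas phase, 13.0 kcal/mol, is smaller than that of partner A, 21.1 kcal/mol. Against this cost stands an electronic interaction energy of -18.9 kcal/mol between the two distorted partners at the transition state at B3LYP-D3(BJ)/def2-SVP in the gas phase. Over the whole step the calculation finds a reaction energy of -35.5 kcal/mol at M06-2X/def2-TZVP//B3LYP-D3(BJ)/def2-SVP in the gas phase, in electronic energy, between the minima at the two ends of the path.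

What remains is the height of the climb. Level after level on the same structures (the saddle point and the minima on both sides, from B3LYP-D3(BJ)/def2-SVP), the barrier in electronic energy above the complex of the two partners in the gas phase reads 24.3 kcal/mol at B3LYP-D3(BJ)/def2-SVP, 23.3 kcal/mol at PBE0-D3(BJ)/def2-SVP, 23.9 kcal/mol at PBE0-D3(BJ)/def2-TZVP, 28.6 kcal/mol at ωB97X-D/def2-TZVP and 28.5 kcal/mol at M06-2X/def2-TZVP. The blind forecast of 24.0 kcal/mol for the barrier in electronic energy above the complex of the two partners at M06-2X/def2-TZVP//B3LYP-D3(BJ)/def2-SVP in the gas phase was 4.5 kcal/mol too low.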